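At the reactant end of the path, before any bond has started to change, everything sits in one neutral molecule, `O=[S@@:9]1[CH2:6][C:4](c2ccco2)=[CH:5][CH2:8][O:3]1`. The step as drawn is `O=[S@@:9]1[CH2:6][C:4](c2ccco2)=[CH:5][CH2:8][O:3]1>>O=[S:9]=[O:3].c1coc([C:4](=[CH2:6])[CH:5]=[CH2:8])c1`. As drawn, from left to right, this step is a retro-hetero-Diels-Alder loss of sulfur dioxide from a sultine to a diene.

Going round the sultine on a scheme, the ring has six atoms: S9, C6, C4, C5, C8 and O3. S9 is bonded to C6 and to O3 in the ring, and it also carries a second oxygen outside the ring through a double bond. That outer oxygen has no label, and it stays on sulfur from one end of the step to the other. The drawing also fixes the configuration at S9, a stereocentre that sulfur dioxide does not have.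

C6 is a methylene carbon between S9 and C4. C8 is a methylene carbon between C5 and O3. The one double bond of the ring joins C4 and C5. C5 carries a single hydrogen. C4 carries the only substituent on the ring, a furan. It is attached through the furan carbon next to the furan oxygen, so this group sits directly on a reacting atom, with C6 and C5 as its neighbours across C4.

Now the bookkeeping. Two bonds break: C6-S9, a carbon-sulfur bond, and C8-O3, a carbon-oxygen bond. The drawing shows no bond forming between atoms that were apart. The remaining changes are in bonds already present. C6-C4 rises to a double bond. C5-C8 rises to a double bond. C4-C5 drops to a single bond. O3-S9 rises to a double bond.

One molecule thus becomes two. S9 leaves with O3 and the outer oxygen as sulfur dioxide, `O=S=O`. The chain C6, C4, C5, C8 stays behind as the diene `c1coc([C:4](=[CH2:6])[CH:5]=[CH2:8])c1`. In that diene, C6 and C8 are the two methylene ends, and the furan stands on C4, an inner carbon of the chain. The furan ring itself is drawn the same on both sides of the arrow.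

Energies are electronic, at B3LYP-D3(BJ)/def2-SVP in the gas phase, counted from the minimum at the reactant end of the path; how far a bond has come means the share made of its change in Wiberg bond order between the path's two ends. The transition state computed for this step is the exo one; the endo one lies lower in energy. 17.4 kcal/mol up to the saddle point, +5.5 kcal/mol from end to end of the path. The saddle point in numbers: C6-S9 2.22 Å (bond order 0.47) and C8-O3 2.01 Å (bond order 0.37). The 63 steps of its class, computed alike, have a median of 56% for how far the two breaking bonds have come at the saddle point, and eight of ten lie between 52% and 57%; here it is 53% on the mean: this step lies at the lower edge of that span, within a point of its end. Halved at the median of their reaction energies, +7.4 kcal/mol, these steps show a median of 54% at the saddle points of the less uphill half and of 56% in the other half: in this class the bonds have come less far at the saddle points of the less uphill steps; this step is of the less uphill half. Beside two other classes computed alike, from the most downhill on, each with its median reaction energy and the median of how far the bonds have come at its saddle points: a 1,3-dipolar cycloaddition of an azomethine imine to an alkene, 123 steps: -37.4 kcal/mol, 31%; a 1,3-dipolar cycloaddition of a diazo compound to an alkene, 674 steps: -23.3 kcal/mol, 34%; this step's class, 63 steps: +7.4 kcal/mol, 56%. On a next step of this step's class allow for 4 points to either side of the class's median: eight of ten or more of its steps lie within that; less far the less uphill that next step is. At the more reliable ωB97M-V/def2-TZVP the median reaction energy for the 1,3-dipolar cycloaddition of a diazo compound to an alkene would be about -31 kcal/mol in place of -23.3 kcal/mol.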